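Which bonds change in the step `C=C/[CH:9]=[N+:8](/C)[CH2-:3].COC[C:6]#[CH:5]>>C=C[C@@H:9]1[N:8](C)[CH2:3][C:6](COC)=[CH:5]1`, and what stands at the reacting atoms on each side? Two bonds have to be made, C9-C5 and C3-C6, and no bond is drawn as broken outright.

As drawn, from left to right, this step is a 1,3-dipolar cycloaddition of an azomethine ylide to an alkyne.

The ylide `C=C/[CH:9]=[N+:8](\[CH2-:3])C` offers a chain of three atoms, C9, N8 and C3. C9 carries one hydrogen and a vinyl group and is joined to N8 by a double bond. N8 carries a methyl group and a formal positive charge. C3 is a methylene end with a formal negative charge. The alkyne `[CH:5]#[C:6]COC` brings a triple bond between C5 and C6: C5 is the terminal carbon with its hydrogen, and C6 carries a methoxymethyl group. On the other side stands a single molecule, `C=C[C@H:9]1[CH:5]=[C:6](COC)[CH2:3][N:8]1C`. The two new bonds close a ring of five atoms, running N8, C3, C6, C5, C9. In this ring, C9-N8 drops to a single bond and C5-C6 is a double bond, the one double bond of the ring. The product bears no formal charges. C9 now has four different neighbours and is drawn with one configuration.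

Each reaction energy is taken between the separate, relaxed molecules of the two sides; the energies are electronic, in the gas phase; both levels are run on one set of geometries, from B3LYP-D3(BJ)/def2-SVP. This step's reaction energy is -72.2 kcal/mol at B3LYP/def2-SVP and -78.4 kcal/mol at B3LYP-D3(BJ)/def2-SVP, a shift of -6.2 kcal/mol. For this class (482 counted steps), the median shift is -7.4 kcal/mol, with eight of ten between -9.2 kcal/mol and -6.0 kcal/mol; this step is among those counted and lies inside that span. As to a further step of the class, its reaction energy at B3LYP/def2-SVP less 7.4 kcal/mol stands for the one at B3LYP-D3(BJ)/def2-SVP, give or take 1.8 kcal/mol, that span's farthest reach from its median; what the margin covers is the shift's spread among the counted steps, not the error of either level. This step by the rule: -72.2 kcal/mol less 7.4 kcal/mol comes to -79.6 kcal/mol, where B3LYP-D3(BJ)/def2-SVP gives -78.4 kcal/mol, a gap of 1.2 kcal/mol, inside the margin.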